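`c1ccc([N-:6][N+:8]#[CH:9])cc1.CCOC[C:4]#[CH:7]`

A phenyl group on N6 and an ethoxymethyl group on C4 are what the reaction `c1ccc([N-:6][N+:8]#[CH:9])cc1.CCOC[C:4]#[CH:7]>>CCOC[c:4]1[n:6](-c2ccccc2)[n:8][cH:9][cH:7]1` carries at its reacting atoms, beside one hydrogen each on C9 and C7. The step drawn here, read from left to right, is a 1,3-dipolar cycloaddition of a nitrile imine to an alkyne.

What does the nitrile imine look like as drawn? It is a chain of three heavy atoms, N6, N8 and C9. N6 bears the phenyl group and a formal negative charge. N8 bears a formal positive charge and is joined to C9 by a triple bond, and C9 is the carbon end of the chain.

And the alkyne? C4 and C7 share its triple bond. C7 is the terminal carbon. C4 is bonded to the methylene carbon of the ethoxymethyl group, and the oxygen beyond that methylene carries an ethyl group.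

Which new bonds join the two molecules? Two bonds form. C9-C7 forms between the carbon end of the chain and the terminal alkyne carbon, and N6-C4 forms between the nitrogen end and the substituted alkyne carbon. A five-membered ring closes, with C4, N6, N8, C9 and C7 as its atoms.

What becomes of the triple bonds? In a drawing of the product with alternating ring bonds, C9-N8 drops to a double bond, and C7-C4 drops to a double bond.

What stands where in the product? N6 with its phenyl group and C4 with its ethoxymethyl group are ring neighbours. N8 carries no substituent, and the product has no formal charges.

As its zero a barrier has the separated molecules; every structure stays as optimised in the gas phase; a solvent model changes the energy alone; one level serves throughout, B3LYP-D3(BJ)/def2-SVP, and the energies are electronic.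

For this step a barrier of 3.8 kcal/mol in the gas phase stands beside one of 4.6 kcal/mol in a conductor-like polarizable continuum model of toluene; that makes a shift of +0.8 kcal/mol.

In the class as counted, 341 steps, the median of the shifts is +1.2 kcal/mol, and +0.8 kcal/mol to +1.7 kcal/mol is the span of eight in ten; this step is one of the counted; it lies at the lower edge of that span.

If a further step of this class is in question, to get the barrier in the conductor-like model of toluene, add 1.2 kcal/mol to the one in the gas phase; the margin that goes with the estimate is 0.5 kcal/mol, the farthest that the span runs from its median; the margin tells how well the one medium's barrier can stand in for the other's, nothing on the continuum model's accuracy.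

This step's barrier by the rule is 3.8 kcal/mol plus 1.2 kcal/mol, which is 5.0 kcal/mol; the barrier computed in the conductor-like model of toluene is 4.6 kcal/mol; the two lie 0.4 kcal/mol apart, inside the margin; the barrier in the gas phase, left as it is, lies 0.8 kcal/mol from the value computed in the conductor-like model of toluene.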